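What happens to the atoms in this step, and how far does its barrier depend on the kind of calculation behind it?

Look at the groups on the reacting atoms in the reaction as drawn: `C/[N:4]=[CH:1]/[CH:2]=[C:6](/c1cccc([N+](=O)[O-])c1)[O:5][C:3](C)=O>>C[N:4](/[CH:1]=[CH:2]\[C:6](c1cccc([N+](=O)[O-])c1)=[O:5])[C:3](C)=O`.

The step drawn here, read from left to right, is a 1,5-shift of an acyl group from oxygen to nitrogen.

Take the left side atom by atom. N4 bears a methyl group and is doubly bonded to C1, and C1 carries one hydrogen. C1 is joined by a single bond to C2, which carries one hydrogen and is doubly bonded to C6. C6 bears two substituents: a phenyl ring with a nitro group in the meta position, and O5. O5 links C6 to C3, the carbonyl carbon of an acetyl group, whose other neighbours are a methyl group and the carbonyl oxygen. The reactant is therefore an open chain of five atoms, N4, C1, C2, C6 and O5, with the acetyl group on the oxygen end.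

Now the bonds. Two are drawn as forming or breaking: N4-C3 forms and O5-C3 breaks, and C3 keeps its methyl group and its carbonyl oxygen. The four bonds of the chain swap their orders: C1-C2 rises to a double bond, C6-O5 rises to a double bond, N4-C1 drops to a single bond, and C2-C6 drops to a single bond.

What is new in the product is an amide at N4, which now bears the methyl group, the acetyl group and C1, and a ketone at C6, which now bears the aryl ring, C2 and a double-bonded O5.

The geometries come from B3LYP-D3(BJ)/def2-SVP; the barriers, electronic energies in the gas phase, count from the reactant at its lowest located minimum. The barrier of this step: 7.5 kcal/mol at B3LYP-D3(BJ)/def2-SVP; 9.9 kcal/mol at B3LYP-D3(BJ)/def2-TZVP; the move, +2.4 kcal/mol. Among the 64 steps of its class computed alike the median move is +1.7 kcal/mol; between +0.7 kcal/mol and +2.5 kcal/mol lie eight of ten: this step lies inside that span. What to allow for on a next step of this class computed alike: 1.0 kcal/mol around the barrier at B3LYP-D3(BJ)/def2-SVP with the class's median added, as in eight of ten or more of these steps. On this step itself 7.5 kcal/mol with the median added gives 9.2 kcal/mol, 0.7 kcal/mol from the 9.9 kcal/mol at B3LYP-D3(BJ)/def2-TZVP: within that allowance.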